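Which atoms make up the ring in which the bonds change? They stand in this reaction: `[N-:7]=[N+:3]=[O:5].CC(=O)[C:4]1=[CH:6]CCCC1>>CC(=O)[C@:4]12CCCC[C@H:6]1[N:7]=[N:3][O:5]2`.

As drawn, from left to right, this step is a 1,3-dipolar cycloaddition of nitrous oxide to an alkene.

At the saddle point the reacting atoms form a ring of five atoms: N7, N3 and O5 from one molecule, C4 and C6 from the other.

What does the first molecule bring to that ring? Nitrous oxide, `[N-:7]=[N+:3]=[O:5]`, is an open chain of three atoms with N3 in the middle. N7 carries the negative formal charge, N3 carries the positive one, and O5 carries none. N3 is drawn with a double bond to each of its two neighbours.

What does the second molecule bring? `CC(=O)[C:4]1=[CH:6]CCCC1` is a six-membered carbon ring with one double bond, C4-C6. C4 bears an acetyl group and a ring methylene, and it has no hydrogen. C6 bears one hydrogen and a ring methylene. The bonds of the acetyl group are the same on both sides of the arrow.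

Which atoms are joined? The two ends of the chain meet the two ends of the double bond: O5-C4 forms and N7-C6 forms, in the same step.

What becomes of the double bonds? O5-N3 drops to a single bond, and C4-C6 drops to a single bond. N7-N3 is drawn as a double bond on both sides of the arrow.

What is new in the product? A new ring runs through O5, N3, N7, C6 and C4, and it shares C4-C6 with the carbon ring. C4 now bears O5 beside the acetyl group, C6 bears N7 beside its hydrogen, and the formal charges are gone.

Counted from the separated molecules; in this class two molecules meet at the saddle point; all at B3LYP-D3(BJ)/def2-SVP, geometries and harmonic frequencies too, as ideal gases at 298.15 K and 1 atm each. The Gibbs free energy of activation is the electronic barrier plus the changes in zero-point energy and thermal enthalpy, plus the entropy term, which is minus the temperature times the change in entropy. This reaction's barrier: 25.2 kcal/mol in electronic energy, 37.2 kcal/mol in free energy; the correction is +12.0 kcal/mol. The entropy term alone comes to +11.9 kcal/mol: at the saddle point two molecules move as one unit, and free motion has turned into vibration. In the 76 reactions counted for this class the median correction is +12.0 kcal/mol, four in five from +11.7 kcal/mol to +12.3 kcal/mol; here it lies inside that range. Adding 12.0 kcal/mol to the electronic barrier of each of these reactions gave the one in free energy to within 0.3 kcal/mol in at least four cases in five: the margin to keep. Here: 37.2 kcal/mol by the sum, 37.2 kcal/mol by the calculation: 0.0 kcal/mol apart, inside the margin.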